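The reaction as drawn is `FC(F)(F)[C:3]1=[C:1](C(F)(F)F)[C@@:9]2(c3ccncc3)O[C@@H:7]1[CH:4]=[CH:2]2>>FC(F)(F)[C:3]#[C:1]C(F)(F)F.c1cc(-[c:9]2o[cH:7][cH:4][cH:2]2)ccn1`. As drawn, from left to right, this step is a retro-Diels-Alder loss of an alkyne from a 7-oxanorbornadiene to a furan.

Which groups sit on or next to the reacting atoms? Trifluoromethyl groups stand on C1 and on C3, one at each end of the C3-C1 double bond. C9 bears a pyridine ring, joined through the ring carbon opposite the nitrogen, and C7 bears a hydrogen. C2 and C4 carry one hydrogen each.

How is the skeleton joined? C9 and C7 are the bridgehead carbons, and three bridges link them: a single oxygen atom, the pair C1 and C3, and the pair C2 and C4. The carbons C9, C1, C3, C7, C4 and C2 make up a six-membered ring, and the oxygen spans it from C9 to C7. Each of the two five-membered rings contains that oxygen. The two ends of the trifluoromethyl-bearing double bond carry the same group; the two bridgeheads carry different ones.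

Which bonds break? Two do: C9-C1 and C7-C3. Each joins a bridgehead to one end of the substituted double bond. Both carbon-oxygen bonds remain, and no pair of separate atoms gains a bond.

What becomes of the remaining bonds between the reacting atoms? C3-C1 rises to a triple bond. C9-C2 and C4-C7 each rise to a double bond, and C2-C4 drops to a single bond.

What is new in the products? There are two molecules. In the alkyne, C1 and C3 each bear a trifluoromethyl group and the triple bond. The other product has a five-membered furan ring, with the pyridine ring on C9 and a hydrogen on C7.

In this class one molecule passes through the saddle point; level, geometries and harmonic frequencies: B3LYP-D3(BJ)/def2-SVP, gas phase; both barriers count from the reactant at its lowest located minimum. Added here is the change in zero-point energy, the energy that a molecule's vibrations keep even at absolute zero. The barrier goes from 28.8 kcal/mol in electronic energy to 26.8 kcal/mol with zero-point energy: by -2.0 kcal/mol. 196 reactions counted for the class: a median correction of -2.9 kcal/mol, four in five between -3.4 kcal/mol and -2.3 kcal/mol. For a further reaction of the class: its electronic barrier less 2.9 kcal/mol, margin 0.6 kcal/mol: enough in at least four of five counted reactions. Here: 28.8 kcal/mol less 2.9 kcal/mol leaves 25.9 kcal/mol, against 26.8 kcal/mol computed: 0.9 kcal/mol apart, outside the margin. B3LYP-D3(BJ)/def2-SVP puts this step's electronic barrier too low: on the same geometries ωB97M-V/def2-TZVP gives 35.9 kcal/mol.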